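The two reactants are carbonic acid, `O[C:2](O)=[O:5]`, and an enamine of three carbon atoms, `C/[CH:9]=[CH:7]\N`. In the acid, C2 is doubly bonded to O5 and carries two hydroxyl groups. In the enamine, C7 bears the amino group, C9 bears the methyl group, and a double bond is drawn between these two carbon atoms. The product `C[CH:9]1[O:5][C:2](O)(O)[CH:7]1N` is a four-membered ring in which C9, O5, C2 and C7 are joined in that sequence. Reading the drawings against one another gives the changes. C7-C2 forms. C9-O5 forms. C7-C9 drops to a single bond. C2-O5 drops to a single bond. The hydroxyl groups, the amino group and the methyl group keep their places. At the saddle point the reacting atoms form a ring of four atoms.

What can be said of this saddle point from related reactions, ahead of a calculation of its own?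

The members of the class share this much: C7-C2 and C9-O5 form, and C7-C9 and C2-O5 change their bond order, from two reactant molecules, in the RGD1 data set, computed anew at B3LYP-D3(BJ)/def2-SVP. Nothing else is shared by rule. The numbers of the class are counted over 40 of the reactions of this class from the RGD1 data set that we have computed anew, each with a path of our own that joins its two ends.

The geometry comes before the energies. How long are the two new bonds at the related saddle points? For the carbon-carbon contact the spread runs between a 10th-percentile C7-C2 length of 1.68 Å at the transition states of the class and a 90th-percentile C7-C2 length of 2.07 Å. For the carbon-oxygen contact there is a median C9-O5 length of 2.13 Å. What do these statistics give for the present case? For the carbon-carbon bond, the class card's estimate of 1.83 Å for C7-C2 at the transition state, made without this reaction, came out 0.10 Å too short. For the carbon-oxygen bond, the class card's estimate of 2.14 Å for C9-O5 at the transition state, made without this reaction, came out 0.12 Å too long. The optimised saddle point of this reaction itself has C7-C2 at 1.93 Å and C9-O5 at 2.02 Å at the transition state.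

Lengths of two different kinds of bond say nothing directly about progress, and a further measure is needed: by bond order is meant the Wiberg bond order in the IAO basis, at B3LYP-D3(BJ)/def2-SVP. Which of the two new bonds has come further? On this measure, C7-C2 is further along than C9-O5 at the transition state. Where on the path does the saddle point lie? According to the calculation, the transition state is early.

The energies need a convention: the level is ωB97M-V/def2-TZVP//B3LYP-D3(BJ)/def2-SVP in the gas phase and the energies are given in electronic energy, unless something else is named; a barrier is counted from the complex of the two partners. The anchor is a median barrier of the class of 58.0 kcal/mol in electronic energy above the complex of the two partners. Beside it stands a median reaction energy of the class of 8.9 kcal/mol in electronic energy. How high does the card place the barrier of the present addition? Here the class card's estimate of 57.3 kcal/mol for the barrier in electronic energy above the complex of the two partners at ωB97M-V/def2-TZVP//B3LYP-D3(BJ)/def2-SVP in the gas phase, made without this reaction, came out 15.4 kcal/mol too low. How reliable is such an estimate among the reactions counted? The test of the card on itself yields a mean absolute error of 12.3 kcal/mol for the card's own estimate of the barrier in electronic energy (the median of the other members), each member left out in turn. As a count, for 5% of the members the left-out estimate lies within two kcal/mol of the calculated barrier. What remains is the case's own result. For the closure of the ring from the two partners, the calculation finds a 72.7 kcal/mol barrier in electronic energy above the complex of the two partners at ωB97M-V/def2-TZVP//B3LYP-D3(BJ)/def2-SVP in the gas phase. The same path ends with a reaction energy of 22.3 kcal/mol in electronic energy between the minima at the two ends of the path at ωB97M-V/def2-TZVP//B3LYP-D3(BJ)/def2-SVP in the gas phase.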